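`CC[n:1]1[n:4][c:9](-c2cccc(OC)c2)[o:5][c:7]1=O`

Look first at the five-membered ring as drawn. N1 carries an ethyl group, C9 carries a phenyl ring with a methoxy group in the meta position, and C7 carries a carbonyl oxygen. O5 links C7 to C9, and N4 links C9 to N1. What does the arrow do to this ring? Here is the reaction as drawn: `CC[n:1]1[n:4][c:9](-c2cccc(OC)c2)[o:5][c:7]1=O>>CC[N-:1][N+:4]#[C:9]c1cccc(OC)c1.O=[C:7]=[O:5]`.

As drawn, from left to right, this step is a loss of carbon dioxide from a 1,3,4-oxadiazol-2(3H)-one to a nitrile imine.

You can read the bookkeeping straight off the drawing. The bonds C9-O5 and N1-C7 break. C7 and O5 leave as carbon dioxide, and N1, N4 and C9 remain as an open chain, with a triple bond between N4 and C9, a positive charge on N4 and a negative charge on N1.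

What would you expect from the structures alone? Before any calculation, the forecaster reasoned that carbon dioxide should supply the driving force with its strong double bonds. The forecaster argued that the delocalised ring, two broken sigma bonds and a reactive dipole should weigh against it. The aryl and ethyl groups should help the dipole a bit, but neither should equal the stability of the ring. The forecaster concluded that the reaction should be uphill in electronic energy. The forecaster reasoned that the barrier should stand above the reaction energy because the ring would have to distort before the fragments gained their stabilisation.

So how high is the saddle point? For what comes next, the level is ωB97M-V/def2-TZVP//B3LYP-D3(BJ)/def2-SVP in the gas phase and the energies are given in electronic energy, unless something else is named; a barrier is counted from the minimum at the reactant end of the path. The calculation finds a barrier in electronic energy above the minimum at the reactant end of the path at ωB97M-V/def2-TZVP//B3LYP-D3(BJ)/def2-SVP in the gas phase that comes to 60.1 kcal/mol. The blind forecast of 40.0 kcal/mol for the barrier in electronic energy above the minimum at the reactant end of the path at ωB97M-V/def2-TZVP//B3LYP-D3(BJ)/def2-SVP in the gas phase was 20.1 kcal/mol too low.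

Now keep the saddle point and change the kind of energy. Zero-point energy is the vibrational energy a molecule keeps even in its lowest state. With it you get a barrier in electronic energy with zero-point energy above the minimum at the reactant end of the path at ωB97M-V/def2-TZVP//B3LYP-D3(BJ)/def2-SVP in the gas phase that comes to 57.1 kcal/mol. Next comes a barrier in enthalpy above the minimum at the reactant end of the path at ωB97M-V/def2-TZVP//B3LYP-D3(BJ)/def2-SVP in the gas phase that comes to 57.7 kcal/mol. What about free energy? The harmonic treatment brings a barrier in free energy (harmonic, 1 atm) above the minimum at the reactant end of the path at ωB97M-V/def2-TZVP//B3LYP-D3(BJ)/def2-SVP in the gas phase that comes to 56.0 kcal/mol. Switch the treatment of the low modes and you read a barrier in free energy (low modes after Grimme, 1 atm) above the minimum at the reactant end of the path at ωB97M-V/def2-TZVP//B3LYP-D3(BJ)/def2-SVP in the gas phase that comes to 56.4 kcal/mol. With the standard state changed, the harmonic route shows a barrier in free energy (harmonic, 1 M) above the minimum at the reactant end of the path at ωB97M-V/def2-TZVP//B3LYP-D3(BJ)/def2-SVP in the gas phase that comes to 56.0 kcal/mol. The Grimme route then shows a barrier in free energy (low modes after Grimme, 1 M) above the minimum at the reactant end of the path at ωB97M-V/def2-TZVP//B3LYP-D3(BJ)/def2-SVP in the gas phase that comes to 56.4 kcal/mol.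

What if you keep the geometries and change the method? With the saddle point and the minima on both sides kept as optimised at B3LYP-D3(BJ)/def2-SVP, the barrier in electronic energy above the minimum at the reactant end of the path in the gas phase comes to 54.2 kcal/mol at B3LYP-D3(BJ)/def2-SVP, 54.6 kcal/mol at B3LYP-D3(BJ)/6-31G(d), 51.2 kcal/mol at B3LYP-D3(BJ)/def2-TZVP, 60.4 kcal/mol at PBE0-D3(BJ)/def2-SVP and 60.1 kcal/mol at ωB97M-V/def2-TZVP. Take the shifts one at a time. Start with one basis set: going from B3LYP-D3(BJ)/def2-SVP to B3LYP-D3(BJ)/6-31G(d)//B3LYP-D3(BJ)/def2-SVP, in electronic energy in the gas phase, moves the barrier, counted from the minimum at the reactant end of the path, by 0.4 kcal/mol, which counts as about the same. A further basis set gives a second shift: going from B3LYP-D3(BJ)/def2-SVP to B3LYP-D3(BJ)/def2-TZVP//B3LYP-D3(BJ)/def2-SVP, in electronic energy in the gas phase, lowers the barrier, counted from the minimum at the reactant end of the path, by 3.0 kcal/mol. Then the functional: going from B3LYP-D3(BJ)/def2-SVP to PBE0-D3(BJ)/def2-SVP//B3LYP-D3(BJ)/def2-SVP, in electronic energy in the gas phase, raises the barrier, counted from the minimum at the reactant end of the path, by 6.2 kcal/mol.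

Where does the step lead? The calculation has a reaction energy in electronic energy between the minima at the two ends of the path at ωB97M-V/def2-TZVP//B3LYP-D3(BJ)/def2-SVP in the gas phase that comes to 48.9 kcal/mol. Beside it stands a reaction energy in electronic energy between the minima at the two ends of the path at B3LYP-D3(BJ)/def2-SVP in the gas phase that comes to 42.8 kcal/mol. The blind forecast of 18.0 kcal/mol for the reaction energy in electronic energy between the minima at the two ends of the path at ωB97M-V/def2-TZVP//B3LYP-D3(BJ)/def2-SVP in the gas phase was 30.9 kcal/mol too low.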